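The reaction is `[CH:5]#[N+:3][NH-:6].CN(C)[CH:7]=[CH2:4]>>CN(C)[C@@H:7]1[NH:6][N:3]=[CH:5][CH2:4]1`. One molecule is a three-atom chain with a terminal carbon triply bonded to a positively charged nitrogen, which carries a negatively charged nitrogen with one hydrogen. The other is an alkene whose substituted carbon bears a dimethylamino group. The bonds C5-C4 and N6-C7 form, and the product is a five-membered ring. In the calculation, where the path begins, the two partners lie side by side in one complex.

Reactant end of the path, transition state, product end: in that order, the labelled atoms' IAO charges, at B3LYP-D3(BJ)/def2-SVP, in e: C5 -0.21, -0.17, -0.06; N3 0.16, 0.06, -0.17; N6 -0.43, -0.47, -0.29; C4 -0.44, -0.38, -0.27; C7 -0.02, 0.00, 0.08. N3 is the central atom of the three-atom chain, drawn with the positive formal charge between C5 and N6, and the largest shift toward negative charge among the labelled atoms on the way to the transition state is N3's: 0.10 e. Of the whole shift in charge on the labelled atoms the larger part lies after the transition state.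

Again reactant end, transition state, product end of the path: the Wiberg orders (IAO basis, at B3LYP-D3(BJ)/def2-SVP) of the bonds that change: C5-C4 0.01, 0.29, 1.02; N6-C7 0.00, 0.08, 0.94; C5-N3 2.25, 2.05, 1.84; C4-C7 1.74, 1.56, 0.98; N3-N6 1.53, 1.47, 1.12. C5-C4 joins the terminal carbon of the chain to the methylene end of the alkene, whereas N6-C7 joins the nitrogen that bears hydrogen to the alkene carbon next to the dimethylamino group; of the bonds that form or break, C5-C4, which forms, has come furthest at the transition state, 27% of its change in bond order, and N6-C7, which forms, least, 8%. A synchronicity of 1 would mean that the bonds that form or break (C5-C4 and N6-C7) have all gone through the same share of their change in bond order at the transition state; it is 0.45, and the bonds that only change their order are not counted in it. Reactant end of the path, transition state, product end: in that order, the sum of the Wiberg orders of the changing bonds that end at one atom: N3 (C5-N3 and N3-N6): 3.78, 3.52, 2.96, the transition state's neither the lowest nor the highest of the three by as much as 0.10. The ring of five reacting atoms at the transition state is reached over a 4.5 kcal/mol barrier in electronic energy above the separated molecules at ωB97M-V/def2-TZVP//B3LYP-D3(BJ)/def2-SVP in the gas phase.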